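`CC(=O)[N-:5]/[N+:1](C)=[N:6]/C.CO[C:4](C)=[CH2:8]`

The reaction as drawn carries an acetyl group on N5 and a methyl group on each of N1 and N6 in the one reactant, and a methoxy group and a methyl group on C4 in the other, whose C8 is an unsubstituted methylene end: `CC(=O)[N-:5]/[N+:1](C)=[N:6]/C.CO[C:4](C)=[CH2:8]>>CO[C@:4]1(C)[N:5](C(C)=O)[N:1](C)[N:6](C)[CH2:8]1`. As drawn, from left to right, this step is a 1,3-dipolar cycloaddition of an azimine to an alkene. The azimine `C/[N:6]=[N+:1](\C)[N-:5]C(C)=O` is an open chain of three nitrogens: N5 at one end bears the formal negative charge, N1 in the middle bears the formal positive charge, and N6 at the other end is doubly bonded to N1. The alkene `[CH2:8]=[C:4](C)OC` has its double bond between C4 and C8. The product `CO[C@@:4]1(C)[CH2:8][N:6](C)[N:1](C)[N:5]1C(C)=O` is a triazolidine, a neutral five-membered ring of three nitrogens and two carbons. Two bonds are new on the product side: N6-C8 forms at the methylene end of the alkene, and N5-C4 forms at its substituted carbon. N6-N1 drops to a single bond, and C8-C4 drops to a single bond. The formal charges on N5 and N1 are gone. In the product C4 is bonded to the methoxy oxygen, the methyl group, N5 and C8, and the acetyl-bearing N5 stands next to it. Electronic energies in the gas phase are used throughout; the geometries come from B3LYP-D3(BJ)/def2-SVP and stay the same at both levels; by reaction energy is meant the difference between the separate, relaxed molecules of the two sides. At B3LYP/def2-SVP this step's reaction energy is -33.3 kcal/mol; at B3LYP-D3(BJ)/def2-SVP it is -43.9 kcal/mol: a shift of -10.6 kcal/mol. In this class, with 232 steps counted, the shift has a median of -9.4 kcal/mol, eight of ten from -10.9 kcal/mol to -7.8 kcal/mol; this step, one of those counted, lies inside that span. Given a further step of the class, its reaction energy at B3LYP/def2-SVP less 9.4 kcal/mol stands for the one at B3LYP-D3(BJ)/def2-SVP, give or take 1.6 kcal/mol (how far the span above reaches from its median); that margin is on the change of level alone. On this step: -33.3 kcal/mol less 9.4 kcal/mol gives -42.7 kcal/mol; the calculation at B3LYP-D3(BJ)/def2-SVP has -43.9 kcal/mol; the difference, 1.2 kcal/mol, is inside the margin.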